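`[C-:2]#[O+:9].[H]/N=C(/N)[C:8](=O)[OH:6]`

How does carbon monoxide get in between C8 and O6 of this acid?

Good question; let us read the structures slowly. We start at the reactant end of the path, on the left of the arrow in `[C-:2]#[O+:9].[H]/N=C(/N)[C:8](=O)[OH:6]>>[H]/N=C(/N)[C:8](=O)[C:2](=[O:9])[OH:6]`. There are two molecules there. One is `[C-:2]#[O+:9]`, with C2 joined to O9 by a triple bond, a formal negative charge on C2 and a formal positive charge on O9. The other is `[H]/N=C(/N)[C:8](=O)[OH:6]`. Its C8 is the carbon of the acid group: it holds a doubly bonded oxygen and the hydroxyl oxygen O6, and its third neighbour is the carbon that bears the two nitrogens.

Now read the right of the arrow. C2 stands between C8 and O6, O9 is still on C2, and O6 keeps its hydrogen. C8 keeps its doubly bonded oxygen and its neighbour with the two nitrogens. So the drawing asks for three changes among single bonds: C2-C8 forms, C2-O6 forms, and C8-O6 breaks. Two bonds form and one breaks. C2-O9 is drawn as a triple bond on the left and as a double bond on the right. No atom leaves: the drawn product holds all the atoms of both molecules.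

That much anyone can read from the drawing. What it leaves open is the way there. Where along the path does the transition state lie? How high is it? And do the bonds change together or one after the other?

Two conventions hold for everything below. Throughout, energies are given in electronic energy at B3LYP-D3(BJ)/def2-SVP in the gas phase, unless something else is named, and a barrier is counted from the complex of the two partners. Likewise, bond orders are Wiberg bond orders in the IAO basis.

Take the three bonds on our list and see where the atoms stand at the start of the stretch in which they change. In the calculation, 1% into the stretch of the path in which the bonds change, the electronic energy at B3LYP-D3(BJ)/def2-SVP in the gas phase stands at 11.7 kcal/mol above the complex of the two partners; C2-C8 is 2.33 Å long (bond order 0.07), C2-O6 is 2.52 Å long (0.04), C8-O6 is 1.36 Å long (1.04).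

Keep those three lengths in mind and move on to the saddle point. There C2, C8 and O6 form a ring of three atoms, and C2-O9, a bond that changes, lies outside that ring. Where does this structure lie on the path? The transition state comes at 51% of the stretch of the path in which the bonds change. Judged by how far the bond changes have come, the transition state is late. Now look at the same three bonds once more. The calculation finds that 51% into the stretch of the path in which the bonds change, the electronic energy at B3LYP-D3(BJ)/def2-SVP in the gas phase stands at 54.1 kcal/mol above the complex of the two partners; C2-C8 is 1.57 Å long (bond order 0.79), C2-O6 is 1.91 Å long (0.38), C8-O6 is 1.73 Å long (0.48).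

Then comes the height of that saddle point. The climb comes out as a 54.1 kcal/mol barrier in electronic energy above the complex of the two partners at B3LYP-D3(BJ)/def2-SVP in the gas phase. Beside it stands a 58.5 kcal/mol barrier in electronic energy above the complex of the two partners at ωB97M-V/def2-TZVP//B3LYP-D3(BJ)/def2-SVP in the gas phase.

Now back to the question of sequence. Along the path C2-C8 changes before C8-O6, and along the path C2-O6 lags behind C8-O6. Each of the three bonds can also be placed on the path by itself. C2-C8 is half changed at 31% of the stretch of the path in which the bonds change, C8-O6 is half changed at 47% of that stretch, and C2-O6 is half changed at 63% of that stretch.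

One more look at the three bonds remains, this time at the far edge of the stretch in which they change. Here, 99% into the stretch of the path in which the bonds change, the electronic energy at B3LYP-D3(BJ)/def2-SVP in the gas phase stands at 17.4 kcal/mol above the complex of the two partners; C2-C8 is 1.51 Å long (bond order 0.89), C2-O6 is 1.40 Å long (0.95), C8-O6 is 2.17 Å long (0.07). At 99% of that stretch the path is not yet at its end: the energy there lies 16.6 kcal/mol above the minimum at the product end of the path. The calculation gives a reaction energy of 0.8 kcal/mol in electronic energy between the minima at the two ends of the path at B3LYP-D3(BJ)/def2-SVP in the gas phase.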